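`[H]/[N:4]=[CH:9]/[N:3](N)[CH2:2]C`

Bond C2-N4 has to form and bond C2-N3 has to break in `[H]/[N:4]=[CH:9]/[N:3](N)[CH2:2]C>>C[CH2:2][NH:4]/[CH:9]=[N:3]/N`: what does this step do at its reacting atoms, and what margin does a further step of its class need? Sorted by what happens to the bonds, this step stands with steps that start from one molecule, from a public data set, recomputed at one level, in which likewise a carbon-nitrogen bond forms, a carbon-nitrogen bond breaks, a carbon-nitrogen single bond becomes a double bond and a carbon-nitrogen double bond becomes a single bond. Membership goes by the changing bonds and by which of them share an atom, not by what else the molecule bears; the largest member has 9 non-hydrogen atoms.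

The reactant is a single open-chain molecule with no ring, and its reacting atoms include the chain N4, C9, N3. N4 carries one hydrogen and a double bond to C9. C9 carries one hydrogen and a single bond to N3. N3 has three single bonds: one to C9, one to an amino group and one to C2. C2 is the methylene end of an ethyl group, and it bears two hydrogens and a methyl group besides its bond to N3. No atom of the reactant or of the product carries a formal charge as drawn. The product is an isomer of the reactant, also open-chain. C2-N3 breaks and C2-N4 is the new bond. N3-C9 rises to a double bond and C9-N4 drops to a single bond. At the saddle point, C2, N3, C9 and N4 form a ring of four atoms. In the product, N4 bears the ethyl group through C2 as well as one hydrogen, and N3 bears the amino group and has only two neighbours.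

The two barriers told here count from the minimum at the reactant end of the path; in this class one molecule passes through the saddle point; all at B3LYP-D3(BJ)/def2-SVP, geometries and harmonic frequencies too, as an ideal gas at 298.15 K and 1 atm. Zero-point energy, thermal enthalpy and entropy all change on the way up; the first two changes, and minus the temperature times the third, make the electronic barrier a free energy of activation. This step's barrier goes from 72.0 kcal/mol in electronic energy to 69.4 kcal/mol in free energy: by -2.6 kcal/mol. The class is counted over 76 steps: their median correction is -1.8 kcal/mol, and four in five of them fall between -3.2 kcal/mol and -0.7 kcal/mol; the step told here lies inside that range. On a further step of the class take 1.8 kcal/mol off the electronic barrier and keep a margin of 1.4 kcal/mol: that held in at least four of five counted steps. 72.0 kcal/mol less 1.8 kcal/mol leaves 70.2 kcal/mol; computed: 69.4 kcal/mol; the gap, 0.8 kcal/mol, lies inside the margin.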